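In `Br[C:2]#[N+:3][O-:6].COC(=O)[C:4]#[N:9]>>COC(=O)[c:4]1[o:6][n:3][c:2](Br)[n:9]1`, the bonds to be made are C2-N9 and O6-C4, and the triple bonds C2-N3 and N9-C4 each drop to a double bond. One molecule is a nitrile oxide: bromine stands on C2, and a chain runs from C2 through N3 to O6, with a formal positive charge on N3 and a formal negative charge on O6. The other is methyl cyanoformate, whose cyano group consists of C4 and N9; C4 is bonded directly to the carbonyl carbon of the methyl ester, and N9 is a terminal atom with no substituent. Bromine on C2 and the ester group on C4 are the only substituents on the atoms that join. The product is a neutral molecule with a new five-membered ring of two carbon atoms, two nitrogen atoms and one oxygen atom. The formal charges on N3 and O6 are gone, O6 now has N3 and C4 as its neighbours, and N9 stands between C2 and C4.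

33 reactions that we have computed ourselves make up a card (the numbers of one class's reactions, counted together) of this reaction's class: each is, as drawn, a 1,3-dipolar cycloaddition of a nitrile oxide to a nitrile; without exception they pair a nitrile oxide with a nitrile whose cyano group stands on a saturated carbon or an aromatic ring, a cyanoformate ester, a carbamoyl cyanide, a sulfonyl cyanide, or an N,N-disubstituted cyanamide; they have 8 to 11 non-hydrogen atoms in all. A barrier counts from the separated molecules; all energies are electronic, at ωB97M-V/def2-TZVP//B3LYP-D3(BJ)/def2-SVP in the gas phase. 10.7 kcal/mol is the card's median barrier, and 8.6 kcal/mol to 14.1 kcal/mol holds eight of ten of its barriers. For a member left out, the estimate by the others' median lies 1.8 kcal/mol from its calculated barrier on the mean; it comes within two kcal/mol for 61% of the members. Left out in its turn, this reaction is given 10.7 kcal/mol. The barrier that the calculation finds for this reaction is 10.8 kcal/mol. This reaction's barrier falls inside the span of eight of ten of the card's barriers. Estimate and calculation lie 0.1 kcal/mol apart, the estimate too low; on the mean the card errs by 1.8 kcal/mol, so this miss is the smaller. At the saddle point, in eight of ten of the card's reactions C2-N9 measures between 1.97 Å and 2.09 Å; the card's estimate is 2.03 Å, the calculated length 2.02 Å; in eight of ten of the card's reactions O6-C4 measures between 2.19 Å and 2.51 Å; the card's estimate is 2.29 Å, the calculated length 2.25 Å.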